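For the reaction `COc1ccc([C:9]#[N+:5][N-:6]C)cc1.C[C:1]#[CH:2]>>COc1ccc(-[c:9]2[n:5][n:6](C)[c:1](C)[cH:2]2)cc1`, where does the transition state lie on the path from the reactant end to the product end, and how high is the barrier?

C9-C2 and N6-C1 have to be made, and no bond has to be broken outright. Each new bond joins one end of `C[N-:6][N+:5]#[C:9]c1ccc(OC)cc1` to one end of `[CH:2]#[C:1]C`: C9 is joined to C2, and N6 is joined to C1. The step drawn here, read from left to right, is a 1,3-dipolar cycloaddition of a nitrile imine to an alkyne.

In the nitrile imine the reacting chain runs C9, N5, N6. C9 is triply bonded to N5, N5 bears the formal positive charge, and N6 bears the formal negative charge. C9 carries a benzene ring with a methoxy group para to it, and N6 carries a methyl group. In the alkyne, C1 is triply bonded to C2; C1 carries a methyl group and C2 carries a hydrogen. The two carbons of the alkyne therefore differ, and the drawing joins the methyl-bearing carbon C1 to N6.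

The drawn product contains a ring of five atoms. Going round that ring one meets C9, N5, N6, C1 and C2, with the methoxyphenyl group on C9, one methyl group on N6, the other on C1, and the hydrogen on C2. C9-N5 and C2-C1, triple bonds in the drawn reactants, are ring bonds in the drawn product.

Two conventions come before the path is followed. Unless something else is named, barriers are counted from the complex of the two partners and given in electronic energy, in the gas phase, at B3LYP-D3(BJ)/def2-SVP. Bond orders are Wiberg bond orders in the IAO basis.

Where on the path does the transition state lie? 21% of the stretch of the path in which the bonds change lies before the transition state. How high does it stand? The calculation gives a 9.6 kcal/mol barrier at B3LYP-D3(BJ)/def2-SVP in the gas phase, in electronic energy, above the complex of the two partners, and beside it an 11.7 kcal/mol barrier at ωB97M-V/def2-TZVP//B3LYP-D3(BJ)/def2-SVP in the gas phase, in electronic energy, above the complex of the two partners. How far have the forming bonds come there? At the transition state the two forming bonds stand, on average, at 15% of their change in bond order; under 40% counts as early and over 60% as late, so it is early; the per cent of the stretch measures something else, the place on the way. The path has a single stage.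

Watch C9 with C2 and N6 with C1: the point at 26% of the stretch of the path in which the bonds change has an electronic energy at B3LYP-D3(BJ)/def2-SVP in the gas phase of 9.3 kcal/mol above the complex of the two partners, with 2.26 Å for C9-C2 (bond order 0.28), 2.42 Å for N6-C1 (0.21).

Take C9 with C2 and N6 with C1 once more: the point at 97% of that stretch has an energy of -86.6 kcal/mol, with 1.48 Å for C9-C2 (bond order 1.22), 1.48 Å for N6-C1 (1.14).

The path goes on beyond the point at 97% of that stretch: the energy there is still 18.9 kcal/mol above the minimum at the product end of the path. The step as drawn has a reaction energy of -105.5 kcal/mol at B3LYP-D3(BJ)/def2-SVP in the gas phase, in electronic energy, between the minima at the two ends of the path.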